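`C[Si](C)(C)O[C:7]1=[C:1](C)[CH2:9][S@@:4](=O)[O:3][CH2:8]1>>C[Si](C)(C)O[C:7]([C:1](C)=[CH2:9])=[CH2:8].O=[S:4]=[O:3]`

`C[C:1]1=[C:7](c2cccc([N+](=O)[O-])c2)[CH2:8][O:3][S@:4](=O)[CH2:9]1>>C[C:1]([C:7](c1cccc([N+](=O)[O-])c1)=[CH2:8])=[CH2:9].O=[S:4]=[O:3]`

The two reactions shown share their class: either one, taken from left to right as drawn, is a retro-hetero-Diels-Alder loss of sulfur dioxide from a sultine to a diene.

The trimethylsiloxy member and the 3-nitrophenyl member differ at one place, the group on C7: the trimethylsiloxy group, bound to C7 through its oxygen, in the one, and the 3-nitrophenyl group, bound to C7 through a ring carbon, in the other. The left-hand side of each reaction holds a single molecule, a six-membered ring of C7, C1, C9, S4, O3 and C8, with a double bond between C1 and C7. The right-hand side holds two molecules: an open-chain diene and sulfur dioxide, which carries S4 and O3. The same bonds change in both reactions. C9-S4 and C8-O3 break, and with them the ring is gone. C1-C7 drops to a single bond. C9-C1 and C7-C8 each rise to a double bond, and the diene runs C9, C1, C7, C8 with methylene ends at C9 and C8. O3-S4 rises to a double bond in sulfur dioxide. The changed group stands on C7 on both sides. C7 is itself an atom whose bonds change, as one end of C1-C7 and of C7-C8, and it is bonded to C8, an atom of the broken C8-O3. C7 lies two bonds from C9, the carbon of the broken C9-S4. On the right-hand side C7 is an inner carbon of the diene.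

Which member has the lower, that is the more negative, reaction energy is said only for differences above 1.0 kcal/mol; both reaction energies are defined alike: the difference between the separate, relaxed molecules of the two sides, with the left-hand side subtracted; reactants and products keep the structures optimised at B3LYP-D3(BJ)/def2-SVP, where their harmonic frequencies are computed as well; only the kind of energy changes; level and medium stay B3LYP-D3(BJ)/def2-SVP and the gas phase; each free energy is that of ideal gases at 1 atm and 298.15 K; both reactions split one molecule into two; the entropy gained with the new free motion enters only the free energy, with a minus sign. The trimethylsiloxy member's reaction energy in electronic energy amounts to 17.9 kcal/mol, the 3-nitrophenyl member's to 16.5 kcal/mol: the 3-nitrophenyl member is lower in reaction energy by 1.4 kcal/mol. Taken in free energy, the reaction energy is 0.7 kcal/mol in the trimethylsiloxy member's case and 0.8 kcal/mol in the 3-nitrophenyl member's; neither is named as the lower, since 0.1 kcal/mol is too close to call. On paper, the 3-nitrophenyl member's reaction forwards and the trimethylsiloxy member's backwards add up to an exchange, whose energy is the 3-nitrophenyl member's reaction energy less the trimethylsiloxy member's. From electronic energy to free energy, -17.2 kcal/mol is the shift of the trimethylsiloxy member's reaction energy and -15.7 kcal/mol that of the 3-nitrophenyl member's; that takes the difference from -1.4 kcal/mol to +0.1 kcal/mol: a change of 1.5 kcal/mol. The count for this class covers 240 pairs built from 221 reactions: the median sizes are 16.3 kcal/mol for the shift of a reaction energy and 0.4 kcal/mol for the change of a difference; in eight pairs out of ten the change stays at 0.7 kcal/mol or less; ranking is possible in electronic energy for 132 pairs: in free energy the ranking comes out the same in 121, opposite in none, too close to call in 11; that count includes this pair. Given a further pair from this class, take the difference as it stands in electronic energy and use that value in free energy: eight pairs out of ten stay within 0.7 kcal/mol; of the 132 ranked pairs the ranking survives in 121; for a single reaction energy the median shift is 16.3 kcal/mol, two times the difference's 0.4 kcal/mol or more; the 0.7 kcal/mol reflects how the differences scatter, not how accurate the harmonic treatment is. For this pair the rule is off by 1.5 kcal/mol, a miss outside the 0.7 kcal/mol that covers eight pairs in ten; the 3-nitrophenyl member lies lower in electronic energy, while in free energy no lower member can be named.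

How often such an estimate holds was counted on some computed cases of the class; for further cases it may hold less often.

A basis as small as def2-SVP describes oxidised sulfur poorly. B3LYP-D3(BJ)/def2-SVP puts the electronic reaction energies too high: on the same geometries ωB97M-V/def2-TZVP gives +10.0 kcal/mol for the trimethylsiloxy member and +10.0 kcal/mol for the 3-nitrophenyl member. By those values the two reaction energies are too close to rank. In free energy, by the same corrections as above, they become -7.2 kcal/mol for the trimethylsiloxy member and -5.7 kcal/mol for the 3-nitrophenyl member, so there the trimethylsiloxy member has the lower reaction energy. In free energy each step is therefore downhill, not uphill.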